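`CCC(=O)[C@H:1]([CH:7]=[CH2:5])[N+:9](C)(C)[O-:4]>>CCC(=O)/[CH:1]=[CH:7]/[CH2:5][O:4][N:9](C)C`

`CC(C)[C@H:1]([CH:7]=[CH2:5])[N+:9](C)(C)[O-:4]>>CC(C)/[CH:1]=[CH:7]/[CH2:5][O:4][N:9](C)C`

Each of the two reactions drawn here, read from left to right, is a [2,3]-Meisenheimer rearrangement of an allylic amine oxide.

Both members share one reacting core. The nitrogen N9 bears two methyl groups, the oxygen O4 and the stereocentre C1, with a formal positive charge on N9 and a formal negative charge on O4. C1 carries one hydrogen and a vinyl group made up of C7 and the terminal methylene carbon C5. In both reactions, C5-O4 forms and C1-N9 breaks. C7-C1 rises to a double bond, and C5-C7 drops to a single bond. The one group that differs stands directly on C1, an atom at which a bond breaks. The propanoyl member has a propanoyl group there, attached through its carbonyl carbon; the isopropyl member has an isopropyl group, attached through the carbon that bears its two methyl groups. Each product is a neutral hydroxylamine ether: N9 retains its two methyl groups and its bond to O4, which is now joined to C5. The double bond between C1 and C7 is drawn trans. In the propanoyl member's product, the carbonyl group is attached directly to that double bond, forming an enone; the isopropyl member's product is an alkene with the isopropyl group on C1.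

All barriers here are electronic energies in the gas phase; no structure is optimised anew for either level: the geometries are those of B3LYP-D3(BJ)/def2-SVP; the two barriers have the same kind of zero: the reactant at its lowest located minimum; which barrier is the lower is said only for gaps over 1.0 kcal/mol. The propanoyl member comes to a barrier of 8.8 kcal/mol at B3LYP-D3(BJ)/def2-SVP, the isopropyl member to one of 10.8 kcal/mol: the two lie 2.0 kcal/mol apart, and the propanoyl member has the lower barrier. At B3LYP-D3(BJ)/def2-TZVP the barrier is 9.0 kcal/mol for the propanoyl member and 11.6 kcal/mol for the isopropyl member; between the two lies a gap of 2.6 kcal/mol, the propanoyl member being the lower. The propanoyl member's barrier moves by +0.2 kcal/mol from B3LYP-D3(BJ)/def2-SVP to B3LYP-D3(BJ)/def2-TZVP, the isopropyl member's by +0.8 kcal/mol; with its sign, as the isopropyl member's barrier less the propanoyl member's, the gap reads +2.0 kcal/mol and then +2.6 kcal/mol: a move of 0.6 kcal/mol. Across 128 counted pairs of 81 reactions in this class, by size, the median move is 2.4 kcal/mol for a barrier and 0.5 kcal/mol for a gap, and eight gaps of ten move by 1.2 kcal/mol or less; the order that is called at B3LYP-D3(BJ)/def2-SVP, in 64 pairs, stands at B3LYP-D3(BJ)/def2-TZVP in 55, is turned round in none and is too close to call in 9; the class's count takes in this pair too. With a further pair of the class in view, carry the gap over from B3LYP-D3(BJ)/def2-SVP to B3LYP-D3(BJ)/def2-TZVP unchanged and allow 1.2 kcal/mol, which covers eight cases of ten; a barrier by itself moves by 2.4 kcal/mol in the median, at least twice as far as a gap (0.5 kcal/mol); the 1.2 kcal/mol comes from the spread of the gaps' moves and says nothing of the error of either level. With 0.6 kcal/mol, the move of this pair's gap lies within the allowance of 1.2 kcal/mol; the propanoyl member has the lower barrier at B3LYP-D3(BJ)/def2-SVP and at B3LYP-D3(BJ)/def2-TZVP alike: the order holds.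

How often such an estimate holds was counted on some computed cases of the class; for further cases it may hold less often.

The barriers are better taken from ωB97M-V/def2-TZVP, which on the same geometries gives 18.3 kcal/mol for the propanoyl member and 20.1 kcal/mol for the isopropyl member.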